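`[F:3][C:2][F:5].CC(C)(C1CCC1)[C:7]#[CH:6]`

Which bonds have to be made here, and which broken: C2-C6, C2-C7, anything else? Read the reaction as drawn: `[F:3][C:2][F:5].CC(C)(C1CCC1)[C:7]#[CH:6]>>CC(C)(C1CCC1)[C:7]1=[CH:6][C@@:2]1([F:3])[F:5]`.

As drawn, from left to right, this step is an addition of a singlet carbene to an alkyne (a cyclopropene forms).

Start on the left, where you have two separate molecules. One is difluorocarbene: C2 is a single carbon with two fluorine atoms, F3 and F5, and those two bonds are all it has. The other is a terminal alkyne. Its triple bond runs between C6, the end carbon with its hydrogen, and C7, the inner carbon. What hangs on C7? A quaternary carbon carrying two methyl groups and a cyclobutyl ring. On the right you have one molecule, a cyclopropene, and its three-membered ring is new. Which bonds between the labelled atoms are new in the drawing? C2-C6 is a new bond, and C2-C7 is a new bond. And what is gone? As drawn, no bond is lost outright. C6-C7 is drawn triple on the left and double on the right, where it is the double bond of the ring. How many bonds does C2 have on the right? It has four, and the two fluorine atoms sit on this one ring carbon.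

Throughout this class two molecules become one; a single level serves throughout, B3LYP-D3(BJ)/def2-SVP in the gas phase, for geometries and harmonic frequencies too; for both reaction energies the reactant side's energy is taken off the product side's: a difference between the separate, relaxed molecules of the two sides. This step's reaction energy is -58.7 kcal/mol in electronic energy and -54.9 kcal/mol with zero-point energy: a correction of +3.8 kcal/mol. The correction is a change in zero-point energy, the energy that every vibration keeps even at absolute zero: where two molecules join, part of their translation and rotation turns into new vibrations, which add to the product side's zero-point energy. For the 22,029 computed steps of whatever class in which two molecules become one, the largest with 28 non-hydrogen atoms, the middle one of the corrections is +4.5 kcal/mol; four in five stay between +3.4 kcal/mol and +5.6 kcal/mol; for a similar step of a class not counted here: add 4.5 kcal/mol to its electronic reaction energy; margin 1.1 kcal/mol. That margin comes from the classes counted, most of them cycloadditions, and holds less often outside them. Set apart as this class, 239 counted steps show a median correction of +3.7 kcal/mol, with +3.4 kcal/mol to +3.9 kcal/mol for four in five; the step told here stands inside that range. The finer rule puts the reaction energy with zero-point energy of a further step of the class at its electronic reaction energy plus 3.7 kcal/mol, margin 0.3 kcal/mol, as far as that range reaches from the median; what the margin covers is the correction's spread, not the error of a reaction energy. Here the rule by the count of molecules yields -54.2 kcal/mol and the calculation -54.9 kcal/mol: a gap of 0.7 kcal/mol, inside that rule's margin of 1.1 kcal/mol. The class's rule, worked likewise: -58.7 kcal/mol plus 3.7 kcal/mol gives -55.0 kcal/mol, 0.1 kcal/mol from the computed -54.9 kcal/mol, inside the class's margin of 0.3 kcal/mol; on this step the class's rule is the closer of the two. For steps of this kind the more reliable ωB97M-V/def2-TZVP puts the electronic reaction energy about 6 kcal/mol higher than B3LYP-D3(BJ)/def2-SVP does, which would make it about -53 kcal/mol for this step.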